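Which bonds have to be made and broken between the labelled atoms in `COC(=O)[c:4]1c(=O)o[cH:9][cH:8][cH:2]1.C=CC[CH:7]=[CH2:3]>>C=CC[C@@H:7]1[C@@H:9]2OC(=O)[C@@:4](C(=O)OC)([CH:2]=[CH:8]2)[CH2:3]1`? As drawn, from left to right, this step is a Diels-Alder reaction of a 2-pyrone with an alkene.

C4-C3 and C9-C7 have to be made, and no bond breaks outright: the other changes on the drawing are changes of bond type. The left side holds two molecules. One is the pyrone, a six-membered ring of five carbons and one oxygen, with a lactone carbonyl beside the ring oxygen. Its ring has double bonds at C4-C2 and C8-C9, linked by the single bond C2-C8. C4 carries a methyl ester group and is bonded to the lactone carbonyl carbon, while C9 carries one hydrogen and the ring oxygen. The other molecule is a chain of five carbons with a double bond at each end, one of them C3-C7. C3 is a methylene end, and C7 carries one hydrogen and an allyl group.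

The right side is a single bicyclic lactone. C4-C3 forms between the methylene end and the ester-bearing carbon, which now has four carbon neighbours. C9-C7 forms between the carbon beside the ring oxygen and the allyl-bearing carbon. C4-C2, C8-C9 and C3-C7 each drop to a single bond, and C2-C8 rises to a double bond. C4 and C9 are the bridgeheads, linked by three bridges: the lactone carbonyl carbon with the ring oxygen, C2 with C8, and C3 with C7. The atoms C4, C3, C7, C9, C8 and C2 make up a new six-membered carbon ring.

Only the level of the energy changes: the geometries are those of B3LYP-D3(BJ)/def2-SVP; electronic energies in the gas phase are used throughout; by reaction energy is meant the difference between the separate, relaxed molecules of the two sides. This step's reaction energy is -17.5 kcal/mol at B3LYP/def2-SVP and -27.9 kcal/mol at B3LYP-D3(BJ)/def2-SVP; the shift is -10.4 kcal/mol. Over 317 counted steps of this class, the shift has a median of -10.4 kcal/mol, eight of ten from -12.2 kcal/mol to -8.8 kcal/mol; this step is among those counted and lies inside that span. For a further step of this class, take 10.4 kcal/mol off the value at B3LYP/def2-SVP, and the result estimates its reaction energy at B3LYP-D3(BJ)/def2-SVP, with a margin of 1.8 kcal/mol (how far the span above reaches from its median); it is the shift's spread that the margin measures: how near either level comes to the true value is another matter. Worked on this step, -17.5 kcal/mol less 10.4 kcal/mol makes -27.9 kcal/mol: the value at B3LYP-D3(BJ)/def2-SVP, to the tenth.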